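Study notes on this step, starting with the groups at the reacting atoms as drawn: `O=C(C(F)(F)F)[C:7]#[N+:3][S-:4].C1C[C:1](=[O:9])CCO1>>O=C(C(F)(F)F)[C:7]1=[N:3][S:4][C:1]2(CCOCC2)[O:9]1`. As drawn, from left to right, this step is a 1,3-dipolar cycloaddition of a nitrile sulfide to a carbonyl group.

The nitrile sulfide carbon C7 carries a trifluoroacetyl group: a ketone carbonyl sits directly on C7, and the trifluoromethyl group sits on the other side of that carbonyl. The only other partner of C7 is N3, joined to it by a drawn triple bond. N3 bears the formal plus charge. S4, the end atom of the chain, bears the formal minus charge and has N3 as its one neighbour. The other molecule is a six-membered ring ketone with one ring oxygen, placed opposite the carbonyl carbon C1. C1 holds O9 by a double bond, and a ring methylene group stands on each side of it. Each of these methylene groups leads through a second one to the ring oxygen.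

Two bonds form: C7-O9 and S4-C1. O9-C1 drops to a single bond, and C7-N3 is drawn as a double bond in the product. The formal charges on N3 and S4 are gone as drawn. A new five-membered ring closes through C7, N3, S4, C1 and O9. C1 goes from three neighbours to four and belongs to both rings of the product as a spiro centre.

As its zero a barrier has the separated molecules; the geometries are those optimised in the gas phase, and a solvent model enters by single-point energies on them; the level is B3LYP-D3(BJ)/def2-SVP throughout, and the kind of energy is electronic. In the gas phase this step's barrier is 4.1 kcal/mol; in a conductor-like polarizable continuum model of toluene it is 5.3 kcal/mol: a change of +1.2 kcal/mol. Taking the 52 counted steps of the class together, the median shift of the barrier is +1.9 kcal/mol; eight of ten lie between +1.2 kcal/mol and +2.7 kcal/mol; this step belongs to those counted and lies at the lower edge of that span. With a further step of the class in view, the barrier in the conductor-like model of toluene is estimated as the one in the gas phase plus 1.9 kcal/mol, in most cases within 0.8 kcal/mol (so far does the span reach from its median); the margin takes up the spread of the shift: how near a continuum model comes to a real solvent is another matter. This step's barrier by the rule is 4.1 kcal/mol plus 1.9 kcal/mol, which is 6.0 kcal/mol, beside 5.3 kcal/mol computed in the conductor-like model of toluene, and that leaves 0.7 kcal/mol, inside the margin; the barrier in the gas phase, left as it is, lies 1.2 kcal/mol from the value computed in the conductor-like model of toluene.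

How often such an estimate holds was counted on some computed cases of the class; for further cases it may hold less often.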